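What exactly is meant by "the barrier" of this step, when one saddle point can be quoted with several numbers?

Let us start with the drawing, `FC(F)(F)[C:2]1=[C:7](c2ccc(Br)cc2)[C@H:1]2CC[C@@H:3]1[C:9]2=[O:8]>>[O+:8]#[C-:9].FC(F)(F)[C:2]1=[CH:3]CC[CH:1]=[C:7]1c1ccc(Br)cc1`. The trifluoromethyl group sits on C2 and the bromoaryl ring sits on C7, and these two carbons carry the double bond of the reactant. C2 is joined to C3 and C7 is joined to C1, and each of these two carbons bears one hydrogen. C1 and C3 are also linked through two methylene groups, and the carbonyl carbon C9, with its O8, bridges them. Reading across the arrow, C1-C9 and C3-C9 break, and C9 leaves with O8 as carbon monoxide. C1-C7 rises to a double bond, C2-C3 rises to a double bond, C9-O8 rises to a triple bond, and C7-C2 drops to a single bond.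

As drawn, from left to right, this step is a cheletropic loss of carbon monoxide from a cyclic ketone to a diene.

The forecaster reasoned that the trifluoromethyl group should weaken the part the alkene plays and that the aryl ring should compensate. It expected a barrier below that of a simple carbon-carbon bond homolysis and above that of a ketone assisted by two alkene bridges. The forecaster expected the reaction to release energy, with the gain coming from opening the cage and from forming carbon monoxide and a conjugated diene.

Now we need a convention. Unless something else is named, an energy here is an electronic energy at ωB97M-V/def2-TZVP on geometries from B3LYP-D3(BJ)/def2-SVP in the gas phase, and a barrier is counted from the reactant at its lowest located minimum. For this step the calculation finds a barrier of 37.8 kcal/mol in electronic energy above the reactant at its lowest located minimum at ωB97M-V/def2-TZVP//B3LYP-D3(BJ)/def2-SVP in the gas phase. The blind forecast of 31.0 kcal/mol for the barrier in electronic energy above the reactant at its lowest located minimum at ωB97M-V/def2-TZVP//B3LYP-D3(BJ)/def2-SVP in the gas phase came out 6.8 kcal/mol too low.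

That figure is the bare electronic one, so let us go through the other kinds of energy in turn. Adding the vibrational ground state gives a barrier of 35.2 kcal/mol in electronic energy with zero-point energy above the reactant at its lowest located minimum at ωB97M-V/def2-TZVP//B3LYP-D3(BJ)/def2-SVP in the gas phase. The next kind brings a barrier of 35.6 kcal/mol in enthalpy above the reactant at its lowest located minimum at ωB97M-V/def2-TZVP//B3LYP-D3(BJ)/def2-SVP in the gas phase.

The free energy of activation is the Gibbs energy gap between the saddle point and the reactant, the quantity that enters the rate in transition state theory. The harmonic treatment gives a barrier of 34.3 kcal/mol in free energy (harmonic, 1 atm) above the reactant at its lowest located minimum at ωB97M-V/def2-TZVP//B3LYP-D3(BJ)/def2-SVP in the gas phase. Treating the low modes differently gives a barrier of 34.7 kcal/mol in free energy (low modes after Grimme, 1 atm) above the reactant at its lowest located minimum at ωB97M-V/def2-TZVP//B3LYP-D3(BJ)/def2-SVP in the gas phase. Changing the standard state gives a barrier of 34.3 kcal/mol in free energy (harmonic, 1 M) above the reactant at its lowest located minimum at ωB97M-V/def2-TZVP//B3LYP-D3(BJ)/def2-SVP in the gas phase, and with the low modes treated as before, a barrier of 34.7 kcal/mol in free energy (low modes after Grimme, 1 M) above the reactant at its lowest located minimum at ωB97M-V/def2-TZVP//B3LYP-D3(BJ)/def2-SVP in the gas phase.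

Now keep the geometries and change the method. Side by side, the barrier in electronic energy above the reactant at its lowest located minimum in the gas phase, always with the saddle point and the minima on both sides as optimised at B3LYP-D3(BJ)/def2-SVP, comes to 35.4 kcal/mol at B3LYP-D3(BJ)/def2-SVP, 36.5 kcal/mol at M06-2X/6-31G(d), 39.6 kcal/mol at PBE0-D3(BJ)/def2-TZVP, 42.7 kcal/mol at ωB97X-D/def2-SVP and 37.8 kcal/mol at ωB97M-V/def2-TZVP. Set against the method that made the geometries, going from B3LYP-D3(BJ)/def2-SVP to PBE0-D3(BJ)/def2-TZVP//B3LYP-D3(BJ)/def2-SVP, in electronic energy in the gas phase, raises the barrier, counted from the reactant at its lowest located minimum, by 4.2 kcal/mol. In the same comparison, going from B3LYP-D3(BJ)/def2-SVP to ωB97X-D/def2-SVP//B3LYP-D3(BJ)/def2-SVP, in electronic energy in the gas phase, raises the barrier, counted from the reactant at its lowest located minimum, by 7.3 kcal/mol.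

A continuum medium comes last. For acetonitrile, going from the gas phase to a conductor-like polarizable continuum model of acetonitrile at B3LYP-D3(BJ)/def2-SVP, in electronic energy, raises the barrier, counted from the reactant at its lowest located minimum, by 1.4 kcal/mol, and going from the gas phase to the SMD (solvation model based on density) continuum model of acetonitrile at B3LYP-D3(BJ)/def2-SVP, in electronic energy, raises the barrier, counted from the reactant at its lowest located minimum, by 2.6 kcal/mol. For toluene, going from the gas phase to a conductor-like polarizable continuum model of toluene at B3LYP-D3(BJ)/def2-SVP, in electronic energy, moves the barrier, counted from the reactant at its lowest located minimum, by 0.8 kcal/mol, which counts as about the same, and going from the gas phase to the SMD (solvation model based on density) continuum model of toluene at B3LYP-D3(BJ)/def2-SVP, in electronic energy, raises the barrier, counted from the reactant at its lowest located minimum, by 2.0 kcal/mol.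

Finally, where does the step lead? The path ends at a reaction energy of 5.7 kcal/mol in electronic energy between the minima at the two ends of the path at ωB97M-V/def2-TZVP//B3LYP-D3(BJ)/def2-SVP in the gas phase. The geometry's own method gives a reaction energy of 8.4 kcal/mol in electronic energy between the minima at the two ends of the path at B3LYP-D3(BJ)/def2-SVP in the gas phase. The separated products give a reaction energy of 8.1 kcal/mol in electronic energy between the separate, relaxed molecules of the two sides at ωB97M-V/def2-TZVP//B3LYP-D3(BJ)/def2-SVP in the gas phase. The blind forecast of -18.0 kcal/mol for the reaction energy in electronic energy between the separate, relaxed molecules of the two sides at ωB97M-V/def2-TZVP//B3LYP-D3(BJ)/def2-SVP in the gas phase came out 26.1 kcal/mol too low.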